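The bonds to make are those of `C/[CH:9]=[CH:4]\[CH:3]=[CH2:1].COC(=O)C[CH:5]=[O:2]>>COC(=O)C[C@@H:5]1[C@@H:9](C)[CH:4]=[CH:3][CH2:1][O:2]1`: C9-C5 and C1-O2 are new. C5-O2 drops to a single bond, C9-C4 drops to a single bond and C3-C1 drops to a single bond, while C4-C3 rises to a double bond.

The step drawn here, read from left to right, is a hetero-Diels-Alder reaction of a diene with a heterodienophile.

The product ring holds six atoms: O2, C1, C3, C4, C9 and C5. C9 keeps its methyl group, and C5 keeps the methylene that links it to the ester group. At the transition state the reacting atoms form a ring of six atoms, and the shape is endo.

How high is the saddle point of this step, and what does "the barrier" mean here? What follows is electronic energy at ωB97M-V/def2-TZVP on geometries from B3LYP-D3(BJ)/def2-SVP in the gas phase, with each barrier counted from the separated molecules, wherever nothing else is named. The saddle point stands at a 27.1 kcal/mol barrier at ωB97M-V/def2-TZVP//B3LYP-D3(BJ)/def2-SVP in the gas phase, in electronic energy, above the separated molecules.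

What happens to that number when the kind of energy changes and the structures stay as they are? Zero-point energy enters as a 29.7 kcal/mol barrier at ωB97M-V/def2-TZVP//B3LYP-D3(BJ)/def2-SVP in the gas phase, in electronic energy with zero-point energy, above the separated molecules. Enthalpy gives a 28.5 kcal/mol barrier at ωB97M-V/def2-TZVP//B3LYP-D3(BJ)/def2-SVP in the gas phase, in enthalpy, above the separated molecules. Free energy brings a 43.8 kcal/mol barrier at ωB97M-V/def2-TZVP//B3LYP-D3(BJ)/def2-SVP in the gas phase, in free energy (harmonic, 1 atm), above the separated molecules. The treatment of low modes brings a 44.2 kcal/mol barrier at ωB97M-V/def2-TZVP//B3LYP-D3(BJ)/def2-SVP in the gas phase, in free energy (low modes after Grimme, 1 atm), above the separated molecules.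

Which reference state belongs to a free energy? A standard state is the fixed concentration or pressure at which each species is counted when its free energy is quoted, and for a dissolved species it is a fixed concentration. The harmonic treatment then gives a 41.9 kcal/mol barrier at ωB97M-V/def2-TZVP//B3LYP-D3(BJ)/def2-SVP in the gas phase, in free energy (harmonic, 1 M), above the separated molecules. The treatment of low modes gives a 42.3 kcal/mol barrier at ωB97M-V/def2-TZVP//B3LYP-D3(BJ)/def2-SVP in the gas phase, in free energy (low modes after Grimme, 1 M), above the separated molecules.

What do other levels of theory give on the same structures? Keeping the structures of the saddle point and of the minima on both sides as B3LYP-D3(BJ)/def2-SVP gave them, the barrier in electronic energy above the separated molecules in the gas phase is 21.6 kcal/mol at B3LYP-D3(BJ)/def2-SVP, 26.0 kcal/mol at B3LYP-D3(BJ)/def2-TZVP, 25.5 kcal/mol at M06-2X/6-311+G(d,p) and 27.1 kcal/mol at ωB97M-V/def2-TZVP. Set against the level of the geometries, in electronic energy in the gas phase, the change from B3LYP-D3(BJ)/def2-SVP to B3LYP-D3(BJ)/def2-TZVP//B3LYP-D3(BJ)/def2-SVP raises the barrier, counted from the separated molecules, by 4.4 kcal/mol. Likewise, in electronic energy in the gas phase, the change from B3LYP-D3(BJ)/def2-SVP to M06-2X/6-311+G(d,p)//B3LYP-D3(BJ)/def2-SVP raises the barrier, counted from the separated molecules, by 3.9 kcal/mol.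

What does a continuum around the molecules do to the barrier? The barrier, counted from the separated molecules, rises by 1.9 kcal/mol on the way from the gas phase into a conductor-like polarizable continuum model of acetonitrile, at B3LYP-D3(BJ)/def2-SVP, in electronic energy. Alongside it, the barrier, counted from the separated molecules, rises by 2.0 kcal/mol on the way from the gas phase into the SMD (solvation model based on density) continuum model of acetonitrile, at B3LYP-D3(BJ)/def2-SVP, in electronic energy. For the second medium, the barrier, counted from the separated molecules, rises by 1.1 kcal/mol on the way from the gas phase into a conductor-like polarizable continuum model of toluene, at B3LYP-D3(BJ)/def2-SVP, in electronic energy. Alongside that, the barrier, counted from the separated molecules, rises by 1.3 kcal/mol on the way from the gas phase into the SMD (solvation model based on density) continuum model of toluene, at B3LYP-D3(BJ)/def2-SVP, in electronic energy.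

Where does the step lead? The path ends with a reaction energy of -20.6 kcal/mol at B3LYP-D3(BJ)/def2-SVP in the gas phase, in electronic energy, between the minima at the two ends of the path. The step shows a reaction energy of -23.7 kcal/mol at ωB97M-V/def2-TZVP//B3LYP-D3(BJ)/def2-SVP in the gas phase, in electronic energy, between the minima at the two ends of the path.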